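Two molecules meet in this case, and the structures as drawn already say much. In `C=[CH:9]C` the atom C9 is the middle carbon: it bears a methyl group, a methylene end joined to it by the double bond, and the hydrogen H9. In `N[C:3](N)(O)[CH:7]=O` the atom C3 bears two amino groups and a hydroxyl group, and its fourth bond goes to C7, the carbon of a formyl group.

The reaction as drawn is `C=[CH:9]C.N[C:3](N)(O)[CH:7]=O>>N[CH:3](N)O.C=[C:9](C)[CH:7]=O`. Reading the two sides against each other, C3-C7 breaks and C9-H9 breaks, while C7-C9 forms and C3-H9 forms. The formyl group and H9 trade places between C3 and C9, and at the transition state the reacting atoms C3, C7, C9 and H9 form a ring of four atoms.

The forecaster reasoned that a tightly held vinylic hydrogen and a formyl carbon bridging two centers would make the exchange costly. Only modest help was expected from the amino and hydroxyl groups. The forecaster thought that the heteroatom-rich C3 would stabilize an electron-deficient or radical-like center, so that stretching C3-C7 would be cheap. It reasoned that C3-C7 would therefore loosen first, with C7 sliding toward C9, and that H9 would leave C9 only then. The reaction should thus unfold in two recognizable stages through one saddle point. That saddle point should sit near the middle of the path, with the hydrogen in mid-flight.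

The calculated path can now be followed from the reactant end. Energies are given in electronic energy at B3LYP-D3(BJ)/def2-SVP in the gas phase, unless something else is named, and a barrier is counted from the complex of the two partners. The bond orders are of Wiberg's kind, in the IAO basis.

Near the reactant end of the stretch, the four changing bonds are the things to look at. 1% into the stretch of the path in which the bonds change, the electronic energy at B3LYP-D3(BJ)/def2-SVP in the gas phase stands at 24.2 kcal/mol above the complex of the two partners; C3-H9 is 2.17 Å long (bond order 0.00), C7-C9 is 2.39 Å long (0.06), C9-H9 is 1.08 Å long (0.85), C3-C7 is 1.63 Å long (0.85).

Where along this stretch does the saddle point stand? The transition state comes at 45% of the stretch of the path in which the bonds change. The blind forecast that the transition state would be central holds: judged by how far the bond changes have come, the transition state is central.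

What does the molecule look like at that saddle point? 45% into the stretch of the path in which the bonds change, the electronic energy at B3LYP-D3(BJ)/def2-SVP in the gas phase stands at 73.6 kcal/mol above the complex of the two partners; C3-H9 is 1.73 Å long (bond order 0.10), C7-C9 is 1.86 Å long (0.49), C9-H9 is 1.43 Å long (0.26), C3-C7 is 2.05 Å long (0.39). The ring can then be read bond against bond. At the transition state, C3-C7 is less advanced than C9-H9, and at the transition state, C3-C7 is further along than C3-H9. In the same way, at the transition state, C3-H9 is less advanced than C7-C9.

How high is that saddle point? The calculation arrives at a barrier in electronic energy above the complex of the two partners at B3LYP-D3(BJ)/def2-SVP in the gas phase that comes to 73.6 kcal/mol. Beside it stands a barrier in electronic energy above the complex of the two partners at ωB97M-V/def2-TZVP//B3LYP-D3(BJ)/def2-SVP in the gas phase that comes to 79.3 kcal/mol. On the height, the blind forecast of 58.0 kcal/mol for the barrier in electronic energy above the complex of the two partners at B3LYP-D3(BJ)/def2-SVP in the gas phase was 15.6 kcal/mol too low.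

How do the four bonds divide the stretch among them? Of the bonds that break, C9-H9 is half changed at 40% of the stretch of the path in which the bonds change, and C3-C7 is half changed at 43% of that stretch. Of the bonds that form, C7-C9 is half changed at 46% of that stretch, and C3-H9 is half changed at 60% of that stretch. For the pair that break, the blind forecast that C3-C7 would change before C9-H9 along the path has the numbers leaning against it: they put C9-H9 ahead, though not by enough on every measure for a firm call. Now the shape of the whole path. The forecast that the path would run in two stages does not hold: the path runs in one stage.

Past the saddle point, the same four bonds deserve a second look. 73% into the stretch of the path in which the bonds change, the electronic energy at B3LYP-D3(BJ)/def2-SVP in the gas phase stands at 31.2 kcal/mol above the complex of the two partners; C3-H9 is 1.14 Å long (bond order 0.60), C7-C9 is 1.58 Å long (0.93), C9-H9 is 2.07 Å long (0.00), C3-C7 is 2.35 Å long (0.07). At 73% of that stretch the path is not yet at its end: the energy there lies 33.8 kcal/mol above the minimum at the product end of the path. The whole step carries a reaction energy in electronic energy between the minima at the two ends of the path at B3LYP-D3(BJ)/def2-SVP in the gas phase that comes to -2.6 kcal/mol.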